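The reactant `C[C@H:3]([C:2](CC#N)=[O:4])[Si:7](C)(C)C` is a ketone. C2 carries the carbonyl oxygen O4 and a cyanomethyl group, and the neighbouring carbon C3 carries a methyl group, one hydrogen and a trimethylsilyl group, bound through Si7. The cyano group is joined to C2 through a methylene carbon and takes no part in the bonds that change. C3 is a stereocentre as drawn.

Silicon on C3 and oxygen on C2 stand on adjacent carbons, and the step drawn as `C[C@H:3]([C:2](CC#N)=[O:4])[Si:7](C)(C)C>>C/[CH:3]=[C:2](\CC#N)[O:4][Si:7](C)(C)C` carries the silyl group from carbon to oxygen. Si7-O4 forms and Si7-C3 breaks. C3-C2 rises to a double bond, and C2-O4 drops to a single bond. C3 stops being a stereocentre, and the new double bond can take two forms.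

That is the fork. One path ends at the E-alkene `C/[CH:3]=[C:2](\CC#N)[O:4][Si:7](C)(C)C`, the other at the Z-alkene `C/[CH:3]=[C:2](/CC#N)[O:4][Si:7](C)(C)C`. Both start from the same reactant and change the same bonds, so what sets the two paths apart is the geometry of the new double bond. In the E-alkene the methyl group on C3 and the cyanomethyl group on C2 stand on the same side of the double bond. In the Z-alkene the methyl group stands on the side of O4, and the hydrogen on C3 stands on the side of the cyanomethyl group.

The forecaster assumed that electronic factors would be the same on both paths, and it reasoned that the ordering would rest on the room around these groups. The forecaster argued that on the E-alkene path the methyl group would sit next to the cyanomethyl group across the forming double bond. It reasoned that on the Z-alkene path the methyl group would find open space on the oxygen side, and that the hydrogen would take the place next to the cyanomethyl group. The forecaster expected that the Z-alkene path would have the lower barrier, and it judged how wide the gap between the two would be.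

Barriers are counted from the reactant at its lowest located minimum; unless something else is named they are given in electronic energy, in the gas phase, at ωB97M-V/def2-TZVP//B3LYP-D3(BJ)/def2-SVP. Concerning the ordering of the two paths, the blind forecast that the Z-alkene path would have the lower barrier does not hold: the barrier in electronic energy above the reactant at its lowest located minimum at ωB97M-V/def2-TZVP//B3LYP-D3(BJ)/def2-SVP in the gas phase on the E-alkene path, 31.9 kcal/mol, is lower than that on the Z-alkene path, 35.1 kcal/mol. The blind forecast of 1.5 kcal/mol for the gap by which the Z-alkene path would lie below the other, both barriers taken in electronic energy above the reactant at its lowest located minimum at ωB97M-V/def2-TZVP//B3LYP-D3(BJ)/def2-SVP in the gas phase, came out 4.7 kcal/mol too large.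

With both barriers in place, the two paths can be set side by side. The E-alkene path is favoured over the Z-alkene path, of the paths computed: the barrier in electronic energy above the reactant at its lowest located minimum at ωB97M-V/def2-TZVP//B3LYP-D3(BJ)/def2-SVP in the gas phase of the E-alkene path lies 3.2 kcal/mol below that of the Z-alkene path.

Each path is a single step with one saddle point, and the next question concerns the bonds at these two points. By bond order is meant the Wiberg bond order in the IAO basis, at B3LYP-D3(BJ)/def2-SVP. In the calculation, the transition state is central in both paths. Across the bonds that form and break, the two paths are about the same in the mean share of their change in bond order that the two forming and breaking bonds have made and the share of its change in bond order that Si7-C3 has made, all at the transition state.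

What remains is the new bond to oxygen and the balance among the changing bonds. Si7-O4 is the bond that forms on both paths, and the share of its change in bond order that Si7-O4 has made at the E-alkene transition state, 47%, is larger than that at the Z-alkene transition state, 39%. For the balance, the synchronicity at the E-alkene transition state, 0.89, is larger than that at the Z-alkene transition state, 0.78.

The two alkenes are different molecules, and each path ends at its own energy. Between reactant and alkene, the reaction energy in electronic energy between the separate, relaxed molecules of the two sides at ωB97M-V/def2-TZVP//B3LYP-D3(BJ)/def2-SVP in the gas phase on the Z-alkene path, -12.9 kcal/mol, is lower than that on the E-alkene path, -11.0 kcal/mol.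

A second pair of barriers stands beside these. The barrier in electronic energy above the reactant at its lowest located minimum at B3LYP-D3(BJ)/def2-SVP in the gas phase on the E-alkene path, 34.9 kcal/mol, is lower than that on the Z-alkene path, 39.2 kcal/mol.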